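Two chlorine atoms sit on the carbene carbon, while the alkyne has a hydrogen on one end and a quaternary carbon on the other, as the reaction shows: `[Cl:7][C:6][Cl:9].CC(C)(c1ccc(C(F)(F)F)cc1)[C:1]#[CH:4]>>CC(C)(c1ccc(C(F)(F)F)cc1)[C:1]1=[CH:4][C@@:6]1([Cl:7])[Cl:9]`. As drawn, from left to right, this step is an addition of a singlet carbene to an alkyne (a cyclopropene forms).

The carbene, dichlorocarbene, is `[Cl:7][C:6][Cl:9]`: its carbon is C6, and its chlorine atoms are Cl7 and Cl9. The alkyne is `[CH:4]#[C:1]C(C)(C)c1ccc(C(F)(F)F)cc1`: the end that bears the hydrogen is C4, and the end joined to the quaternary carbon is C1. That quaternary carbon carries two methyl groups and a benzene ring, and the trifluoromethyl group stands para on the ring. The right side of the drawing is one molecule, `CC(C)([C:1]1=[CH:4][C:6]1([Cl:7])[Cl:9])c1ccc(C(F)(F)F)cc1`, and it contains a three-membered ring. C6-C4 and C6-C1 are the new bonds, each running from the carbene carbon to one alkyne carbon, and they close that ring. C4-C1 is drawn triple on the left and double on the right; one of its three links is gone. C6 is drawn with two bonds on the left and four on the right. No atom on either side of the drawing carries a formal charge.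

The class is one in which two molecules become one; both reaction energies are differences between the separate, relaxed molecules of the two sides, product side less reactant side; a single level serves throughout, B3LYP-D3(BJ)/def2-SVP in the gas phase, for geometries and harmonic frequencies too. This step has an electronic reaction energy of -73.9 kcal/mol; with zero-point energy it stands at -70.2 kcal/mol: a correction of +3.7 kcal/mol. Zero-point energy is what vibrations hold even at absolute zero; two molecules end as one, so free motion has turned into further vibrations, and the product side holds more zero-point energy. Leaving the class aside and counting all 22,029 computed steps in which two molecules become one, none larger than 28 non-hydrogen atoms, the median correction is +4.5 kcal/mol, four in five from +3.4 kcal/mol to +5.6 kcal/mol; without a class to go by, the estimate is the electronic reaction energy plus 4.5 kcal/mol, give or take 1.1 kcal/mol. That count is mostly of cycloadditions, though, and a whole class of any kind can lie outside its margin. Set apart as this class, 239 counted steps show a median correction of +3.7 kcal/mol, with +3.4 kcal/mol to +3.9 kcal/mol for four in five; this step's own correction lies inside that range. With the class known, add 3.7 kcal/mol to a further step's electronic reaction energy to get the one with zero-point energy, with a margin of 0.3 kcal/mol, as far as that range reaches from the median; a margin here is on the correction alone, not on the reaction energy's own accuracy. The coarser rule, worked on this step, gives -69.4 kcal/mol where the calculation has -70.2 kcal/mol: 0.8 kcal/mol apart, inside the coarser rule's margin of 1.1 kcal/mol. The class's rule on this step: -73.9 kcal/mol plus 3.7 kcal/mol gives -70.2 kcal/mol, which is the computed value to the tenth; of the two the class's rule lands nearer. For steps of this kind the more reliable ωB97M-V/def2-TZVP puts the electronic reaction energy about 6 kcal/mol higher than B3LYP-D3(BJ)/def2-SVP does, which would make it about -68 kcal/mol for this step.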